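To the forecaster, the first thought on seeing the structures was a shift of a carbon group from one nitrogen to its neighbour. The reactant is `C=[C:1](C)[N+:6](=[CH2:8])[NH-:9]` and the product is `[CH2:8]=[N:6][NH:9][C:1](=C)C`. As drawn, the reactant carries a positive formal charge on N6 and a negative one on N9, and the product carries no formal charge at all. C1 bears a methyl group and a methylene end on both sides of the arrow. Between the two drawings N9-C1 forms and C1-N6 breaks. C1, N6 and N9 then make up a ring of three atoms at the saddle point.

The forecaster reasoned that the double bond on C1 would let N9 attach in the manner of an addition. It reasoned that the same double bond would help N6 to leave, so that C1 should never stand as a bare ion. The forecaster thought that the methyl group would steady any positive character on C1. The forecaster judged the charge-separated reactant to be high in energy and the product to be an ordinary neutral molecule, so that the step should release a good deal of energy. The forecaster argued that this release should hold the barrier down, while the small ring and the loss of a whole single bond should keep it from being small. The forecaster concluded that a product so much more stable should give an early transition state, that the breaking bond would be only somewhat stretched, and that the forming bond would still be long.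

Now to what the calculation gives for the geometry of the three-atom ring, which shows lengths of 1.75 Å for N9-C1 and 1.58 Å for C1-N6 at the transition state. A word on definitions comes next: charges are IAO charges and bond orders are Wiberg bond orders in the IAO basis, at B3LYP-D3(BJ)/def2-SVP on the data set's geometries. In these terms the calculation gives a bond order of 0.51 for N9-C1 at the transition state and a bond order of 0.69 for C1-N6. On how much of its change each bond shows: N9-C1 stands at 46% of its change in bond order, and C1-N6 stands at 28% of its change in bond order. For the pair, on average the two forming and breaking bonds stand at 37% of their change in bond order. The charges in the ring come out as -0.38 e on N9, 0.22 e on C1 and 0.04 e on N6.

The heights remain, and the convention for them is this: unless something else is named, an energy here is an electronic energy at B3LYP-D3/TZVP in the gas phase, and a barrier is counted from the reactant as the data set optimised it on its own. The energies are the RGD1 data set's own, at B3LYP-D3/TZVP; the set assigned the saddle point to this reaction with a trained classifier and reports no path followed from it at a DFT level; bond orders and charges are ours, at B3LYP-D3(BJ)/def2-SVP on the data set's geometries. For the forward step the calculation gives a 45.0 kcal/mol barrier in electronic energy at B3LYP-D3/TZVP in the gas phase (above the reactant as the data set optimised it on its own). Between the two sides it gives a reaction energy of -28.1 kcal/mol in electronic energy at B3LYP-D3/TZVP in the gas phase (between the molecules of the two sides, each as the data set optimised it on its own). For the way back it gives a reverse barrier of 73.1 kcal/mol in electronic energy at B3LYP-D3/TZVP in the gas phase (above the product as the data set optimised it on its own).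

That leaves the four verdicts. On the height of the step, the blind forecast of 28.0 kcal/mol for the barrier in electronic energy at B3LYP-D3/TZVP in the gas phase (above the reactant as the data set optimised it on its own) came out 17.0 kcal/mol too low. On the forming bond, the blind forecast of 1.95 Å for N9-C1 at the transition state came out 0.20 Å too long. On the breaking bond, the forecast of 1.80 Å for C1-N6 came out 0.22 Å too long. On the character of the saddle point, the blind forecast that the transition state would be early holds: the saddle point is early.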